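On seeing `C[C@@H:8]1[C:9](=O)[NH:2][C@@H:1]1C` beside its two fragments, the forecaster thought of a ketene-imine cycloaddition run in reverse. The drawn structures give the outline. The reactant is a four-membered lactam in which C1 and C8 each carry a methyl group, N2 carries a hydrogen, and C9 carries the carbonyl oxygen. Two ring bonds lie across from one another, and both go: C1-C8 breaks and N2-C9 breaks. What remains of the ring is two pairs of atoms. C1-N2 rises to a double bond in the imine `[H]/N=C\C`, and C8-C9 rises to a double bond in the ketene `CC=C=O`. No atom passes from one fragment to the other, and the reacting atoms are the four ring atoms themselves.

The forecaster reasoned that the two breaking bonds would change very unevenly within one step. In the forward direction it pictured the nitrogen lone pair adding easily to the central carbon of the ketene, and it thought that the carbon-carbon bond would close only afterwards. Read backwards, the carbon-carbon bond should be the one that has come apart at the saddle point, while the bond from nitrogen to the carbonyl carbon should merely be stretched. The forecaster argued that this remaining link would keep an amide-like character and would steady the negative charge gathering on the carbonyl fragment. It thought that the methyl group on C1 would support an iminium-like carbon, and that the methyl group on C8 would support an enolate-like carbon. From this the forecaster inferred a long separation for the first bond and a slighter stretch for the second. For the energy, the forecaster reasoned that the stabilisation of the amide would have to be given up and that a four-centre ring opening would carry a large cost of its own. It expected the opening of the small ring to repay only part of that cost, so the barrier should be high. With one bond mostly gone, the other only loosened and the fragments expected to lie well above the lactam, the forecaster judged that the transition state would be central.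

The geometry comes first. In the lactam the optimised structure has C1-C8 at 1.57 Å at the reactant end of the path and N2-C9 at 1.37 Å. The saddle point, identified by a single imaginary frequency of 311i cm-1, has the four reacting atoms in a ring and shows C1-C8 at 2.59 Å at the transition state. On this distance, the forecast of 2.20 Å for C1-C8 was 0.39 Å too short. Across the ring the calculation finds N2-C9 at 1.64 Å. The forecast of 1.75 Å for N2-C9 was 0.11 Å too long, which counts as a hit.

How the motion over the saddle point is shared between these two bonds is a separate matter: N2-C9 makes up 70% of the stretching of the two breaking bonds in the imaginary mode, and C1-C8 makes up 30% of the stretching of the two breaking bonds in the imaginary mode.

Lengths say how far the atoms have moved; how much bonding remains is a question for the bond orders, and here by bond order is meant the Wiberg bond order in the IAO basis, by charge the IAO charge. The two breaking bonds have a C1-C8 bond order of 0.24 at the transition state and an N2-C9 bond order of 0.66. The two bonds that stay show a C1-N2 bond order of 1.32 and a C8-C9 bond order of 1.39. Expressed as progress, C1-C8 stands at 75% of its change in bond order, and N2-C9 stands at 45% of its change in bond order. The evenness of the four changes is summarised by a synchronicity of 0.75 at the transition state. On average the two breaking bonds stand at 60% of their change in bond order at the transition state. Regarding the place of the saddle point along the path, the blind forecast that the transition state would be central holds: the saddle point is central.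

The energies remain. For these, the level is B3LYP-D3(BJ)/def2-SVP in the gas phase and the energies are given in electronic energy, unless something else is named; a barrier is counted from the minimum at the reactant end of the path. Going from the lactam to the imine and ketene costs a reaction energy in electronic energy between the minima at the two ends of the path at B3LYP-D3(BJ)/def2-SVP in the gas phase that comes to 35.6 kcal/mol. The climb to the saddle point comes out as a barrier of 60.8 kcal/mol in electronic energy above the minimum at the reactant end of the path at B3LYP-D3(BJ)/def2-SVP in the gas phase. Against that figure, the blind forecast of 50.0 kcal/mol for the barrier in electronic energy above the minimum at the reactant end of the path at B3LYP-D3(BJ)/def2-SVP in the gas phase was 10.8 kcal/mol too low.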